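Student: In `CC(C)O[C:2]([N-:4][N+:1]#[C:7]C)=[O:8]>>CC(C)O[c:2]1[n:4][n:1][c:7](C)[o:8]1`, which bonds have to be made and which have to be broken, atom by atom?

Tutor: One bond has to be made, C7-O8, and no bond is broken outright. The step drawn here, read from left to right, is a ring closure of an N-acyl nitrile imine to a 1,3,4-oxadiazole. The ring closes through the carbonyl oxygen of the alkoxycarbonyl group on nitrogen, not through that group's alkoxy oxygen. Look at the reactant as drawn. C7 carries a methyl group and stands in a triple bond to N1, which bears a formal positive charge. N1 is joined to N4, which bears a formal negative charge, and N4 is joined to C2. C2 is the carbonyl carbon: it has a double bond to O8 and a single bond to the oxygen of the isopropoxy group. C7 and O8 are the two ends of this chain, and the new bond between them closes a five-membered ring. The product is neutral, with no formal charge on either nitrogen. Drawn with alternating single and double bonds, the product shows three further changes. N4-C2 rises to a double bond. C2-O8 drops to a single bond. C7-N1 drops to a double bond. Barriers are heights above the reactant at its lowest located minimum; every structure stays as optimised in the gas phase; a solvent model changes the energy alone; the barriers told here are electronic energies, all at B3LYP-D3(BJ)/def2-SVP. For this step the calculation gives a barrier of 12.0 kcal/mol in the gas phase and of 12.6 kcal/mol in a conductor-like polarizable continuum model of toluene; the shift with the change of medium is +0.6 kcal/mol. Looking at all 134 counted steps of this class, a median shift of +0.8 kcal/mol is found, and a span of +0.3 kcal/mol to +1.0 kcal/mol for eight of ten; this step, itself counted, lies within that span. Turning to a further step of this class, its barrier in the gas phase plus 0.8 kcal/mol stands for the one in the conductor-like model of toluene, in most cases within 0.5 kcal/mol (so far does the span reach from its median); such a margin leaves the continuum model's own error aside; with 0.5 kcal/mol of margin on 0.8 kcal/mol, eight cases of ten share the sign of the shift, while its size runs from +0.3 kcal/mol to +1.0 kcal/mol. This step's barrier by the rule is 12.0 kcal/mol plus 0.8 kcal/mol, which is 12.8 kcal/mol, while the conductor-like model of toluene gives 12.6 kcal/mol; the gap, 0.2 kcal/mol, lies inside the margin; with nothing added the gap would be 0.6 kcal/mol.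

How often such an estimate holds was counted on some computed cases of the class; for further cases it may hold less often.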